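`C/[CH:8]=[CH:5]/C.O=[N+]([O-])c1ccc([C:10](=[O:6])[O:7][OH:2])cc1>>C[C@@H:8]1[C@@H:5](C)[O:2]1.O=[N+]([O-])c1ccc([C:10]([OH:6])=[O:7])cc1`

`C/[CH:8]=[CH:5]/Br.O=[N+]([O-])c1ccc([C:10](=[O:6])[O:7][OH:2])cc1>>C[C@H:8]1[C@H:5](Br)[O:2]1.O=[N+]([O-])c1ccc([C:10]([OH:6])=[O:7])cc1`

Read from left to right, both reactions drawn here are of one class: each is an epoxidation of an alkene by a peracid (the Prilezhaev reaction).

One group changes between the two drawings: on C5 the methyl member has a methyl group and the bromo member has a bromine atom. C5 is one of the two alkene carbons and takes a new bond to oxygen, so the changed group stands directly on a reacting atom. Its neighbour C8 carries a methyl group and a hydrogen in both members. The methyl member starts from a trans alkene of four carbons, the bromo member from a trans alkene of three carbons with bromine on one end. Both use the same oxidant, para-nitroperbenzoic acid: a benzene ring with a nitro group para to the peracid group. In that group C10 is double-bonded to O6 and single-bonded to O7, O7 is joined to O2, and O2 holds H2. Three bonds form in both reactions: C8-O2, C5-O2 and H2-O6. Two break: O2-H2 and O2-O7. C8-C5 drops to a single bond, C10-O6 drops to a single bond, and O7-C10 rises to a double bond. The methyl member ends as an epoxide, a three-membered ring of one oxygen and two carbons, with a methyl group on each ring carbon. The bromo member ends as an epoxide with a methyl group on one ring carbon and bromine on the other. Both also give para-nitrobenzoic acid, in which the former H2 sits on O6 and O7 is the carbonyl oxygen.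

The energies at both levels rest on the geometries optimised at B3LYP-D3(BJ)/def2-SVP; which barrier is the lower is said only for gaps over 1.0 kcal/mol; electronic energy and the gas phase apply to every barrier here; a barrier means, for both members, the height above the separated molecules.

For the methyl member the barrier at B3LYP-D3(BJ)/def2-SVP is 7.6 kcal/mol, for the bromo member it is 12.2 kcal/mol, a gap of 4.6 kcal/mol with the methyl member as the lower.

At ωB97M-V/def2-TZVP one finds a barrier of 18.0 kcal/mol for the methyl member and of 23.6 kcal/mol for the bromo member: the methyl member has the lower barrier, by 5.6 kcal/mol.

The methyl member's barrier moves by +10.4 kcal/mol from B3LYP-D3(BJ)/def2-SVP to ωB97M-V/def2-TZVP, the bromo member's by +11.4 kcal/mol; the bromo member's barrier less the methyl member's makes a gap of +4.6 kcal/mol before the change and of +5.6 kcal/mol after, a move of 1.0 kcal/mol.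

Among 734 counted pairs that 482 reactions of the class form, barriers move by 11.6 kcal/mol in the median, gaps by 0.7 kcal/mol, each taken without its sign; in eight of ten pairs the gap moves by 1.3 kcal/mol at most; where the gap is called at B3LYP-D3(BJ)/def2-SVP, in 534 pairs, the order holds at ωB97M-V/def2-TZVP in 496, turns in 2 and is too close to call in 36; this pair is one of those counted.

If a further pair of this class is in question, carry the gap over from B3LYP-D3(BJ)/def2-SVP to ωB97M-V/def2-TZVP unchanged and allow 1.3 kcal/mol, which covers eight cases of ten; against a gap's 0.7 kcal/mol, a barrier's own median move is 11.6 kcal/mol: twice as much or more; these numbers are on the change of level alone, not on how true either level is.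

With 1.0 kcal/mol, the move of this pair's gap lies within the allowance of 1.3 kcal/mol; the order of the two holds, with the methyl member the lower at B3LYP-D3(BJ)/def2-SVP as at ωB97M-V/def2-TZVP.

How often such an estimate holds was counted on some computed cases of the class; for further cases it may hold less often.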